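`CCOC(=O)[C:2]#[N+:6][S-:5].CC(C)(C)[C:4]#[CH:1]`

An ethyl ester group sits on C2 and a tert-butyl group sits on C4, while C1 carries a single hydrogen and neither N6 nor S5 carries any group. These are the reacting atoms of the step as drawn: `CCOC(=O)[C:2]#[N+:6][S-:5].CC(C)(C)[C:4]#[CH:1]>>CCOC(=O)[c:2]1[n:6][s:5][c:4](C(C)(C)C)[cH:1]1`. The step drawn here, read from left to right, is a 1,3-dipolar cycloaddition of a nitrile sulfide to an alkyne.

The nitrile sulfide `CCOC(=O)[C:2]#[N+:6][S-:5]` supplies C2, N6 and S5. C2 is joined to N6 by a triple bond, and N6 is joined to S5 by a single bond. N6 bears a formal positive charge and S5 a formal negative charge. S5 has N6 as its one neighbour, and N6 has C2 and S5 as its two neighbours. On its other side, C2 is bonded to the carbonyl carbon of the ester, whose second oxygen carries the ethyl group.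

The alkyne `[CH:1]#[C:4]C(C)(C)C` supplies C1 and C4, joined by a triple bond. C1 is its terminal carbon. C4 is bonded to the central carbon of the tert-butyl group, which carries three methyl groups.

Two bonds form. C2-C1 joins the ester-bearing carbon of the nitrile sulfide to the hydrogen-bearing carbon of the alkyne. S5-C4 joins the terminal sulfur of the nitrile sulfide to the tert-butyl-bearing carbon of the alkyne. No bond breaks. C2-N6 and C1-C4 are both drawn as triple bonds in the reactants, and both stand as ring bonds in the product `CCOC(=O)c1cc(C(C)(C)C)sn1`.

The product has a five-membered ring of one sulfur, one nitrogen and three carbon atoms, and it bears no formal charges. Read around the ring, the atoms run C2, N6, S5, C4, C1 and back to C2. C1 lies between C2 and C4 and keeps its hydrogen. The ester group stays on C2, next to N6, and the tert-butyl group stays on C4, next to S5. Neither group has a bond on the list of those that change.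

Energies are electronic, at B3LYP-D3(BJ)/def2-SVP in the gas phase, counted from the complex of the two partners; how far a bond has come means the share made of its change in Wiberg bond order between the path's two ends. 9.1 kcal/mol is the barrier, -79.2 kcal/mol the reaction energy. The saddle point in numbers: C2-C1 2.21 Å (bond order 0.26) and S5-C4 3.11 Å (bond order 0.15). At the saddle point the two forming bonds have come 17% of their way on the mean; its class, 205 steps computed alike, has a median of 18%, with eight of ten from 16% to 20%: this step lies at the lower edge of that span, within a point of its end. These steps split at their median reaction energy, -75.4 kcal/mol: the more downhill half has its saddle points at a median of 17%, the other half at 19%: in this class the bonds have come less far at the saddle points of the more downhill steps; this step is of the more downhill half. Three classes computed alike, in the order of their median reaction energies, each with that median and with the median of how far the bonds have come at its saddle points: this step's own class, 205 steps: -75.4 kcal/mol, 18%; 37 steps of the kind a transfer of two hydrogens from formic acid to an imine, drawn as one step: -17.3 kcal/mol, 50%; 42 steps of the kind a Chugaev elimination: +2.6 kcal/mol, 45%. A next step of this step's class has 2 points to allow for around the class's median: eight of ten or more of its steps keep within that; less far the more downhill that next step is. With the geometries unchanged, a better level, ωB97M-V/def2-TZVP, gives this step a reaction energy of -88.9 kcal/mol. At ωB97M-V/def2-TZVP the median reaction energy for this step's class would be about -83 kcal/mol in place of -75.4 kcal/mol.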